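I take the bonds of `CC(C)(C)[C:1]1=[CH:7][CH2:5][S:3][CH:9]=[CH:8]1>>CC(C)(C)/[C:1]([CH:7]=[CH2:5])=[CH:8]/[CH:9]=[S:3]` one by one. S3-C5 has to break. No new bond has to form between atoms that start apart. The ring of the reactant has six atoms. Going round it I meet C1, C7, C5, S3, C9 and C8. C1 carries the tert-butyl group. C5 is the saturated ring carbon, and it stands between S3 and C7. C9 stands between S3 and C8. I check the drawn double bonds next. C1 and C7 share one. C8 and C9 share the other.

Now the right side of the arrow. C5-C7 rises to a double bond. C1-C8 rises to a double bond. S3-C9 rises to a double bond. C7-C1 drops to a single bond. C8-C9 drops to a single bond. The open chain then reads S3, C9, C8, C1, C7, C5. C1 still carries the tert-butyl group, and C5 is now a methylene end.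

The step drawn here, read from left to right, is a six-electron ring opening of a 2H-thiopyran, in which the bond from sulfur to the saturated ring carbon breaks, to an open-chain thiocarbonyl compound with a cis middle double bond.

S3-C5 is the bond I watch. With the structures read, I turn to the path and move along it from the reactant end. For the energies I fix one convention: unless the sentence names something else, read every energy as electronic energy at B3LYP-D3(BJ)/def2-SVP in the gas phase and every barrier as measured from the minimum at the reactant end of the path. For the bonds I fix another: charges are IAO charges and bond orders are Wiberg bond orders in the IAO basis.

I read S3-C5 at a point on the path: 23% of the way along the stretch of the path in which the bonds change, the electronic energy at B3LYP-D3(BJ)/def2-SVP in the gas phase lies 15.7 kcal/mol above the minimum at the reactant end of the path; S3-C5 measures 2.20 Å (bond order 0.80).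

Where on the path does S3-C5 reach the middle of its change? S3-C5 reaches half of its change at 45% of the stretch of the path in which the bonds change.

Where does the transition state lie? The transition state comes at 67% of that stretch.

How far has S3-C5 gone at that saddle point? At the transition state the breaking bond stands at 79% of its change in bond order; under 40% counts as early and over 60% as late, so it is late; the per cent of the stretch measures something else, the place on the way.

How high is the saddle point? The calculation gives a barrier of 24.6 kcal/mol at B3LYP-D3(BJ)/def2-SVP in the gas phase, in electronic energy, above the minimum at the reactant end of the path. Right beside it I set a barrier of 32.2 kcal/mol at ωB97M-V/def2-TZVP//B3LYP-D3(BJ)/def2-SVP in the gas phase, in electronic energy, above the minimum at the reactant end of the path.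

I note the shape as well: the path runs in two stages through a single transition state, with no minimum between them.

Then I read S3-C5 again: 99% of the way along the stretch of the path in which the bonds change, the electronic energy at B3LYP-D3(BJ)/def2-SVP in the gas phase lies 23.9 kcal/mol above the minimum at the reactant end of the path; S3-C5 measures 2.95 Å (bond order 0.12). The step as drawn carries a 22.2 kcal/mol reaction energy at B3LYP-D3(BJ)/def2-SVP in the gas phase, in electronic energy, between the minima at the two ends of the path.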